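`O=[C:2]1[CH2:3][C@H:7](C2CCC2)[CH2:9]1`

A cyclobutyl group and one hydrogen sit on C7, and a carbonyl oxygen sits on C2, in the reactant of the step `O=[C:2]1[CH2:3][C@H:7](C2CCC2)[CH2:9]1>>O=[C:2]=[CH2:3].C1CC([CH:7]=[CH2:9])C1`. As drawn, from left to right, this step is a [2+2] cycloreversion of a cyclobutanone to a ketene and an alkene. The reactant `O=[C:2]1[CH2:3][CH:7](C2CCC2)[CH2:9]1` holds two four-membered rings joined by a single bond at C7; the reacting ring runs C2, C3, C7, C9 and back to C2. C3 and C9 are methylene carbons, each bonded to the carbonyl carbon C2 and to the substituted carbon C7. C7 stands across the ring from C2. Two bonds break, on opposite sides of the ring: C3-C7 and C9-C2. C3-C2 rises to a double bond in the ketene `[CH2:3]=[C:2]=O`, where C2 bears the oxygen and C3 is a methylene end. C7-C9 rises to a double bond in the alkene `[CH2:9]=[CH:7]C1CCC1`, where C7 bears the cyclobutyl group and C9 is a methylene end. Both barriers are electronic energies in the gas phase, counted from the reactant at its lowest located minimum, on geometries from B3LYP-D3(BJ)/def2-SVP. +2.2 kcal/mol: by so much this step's barrier moves from M06-2X/def2-TZVP, 49.1 kcal/mol, to ωB97M-V/def2-TZVP, 51.3 kcal/mol. The 44 steps of its class computed alike show +2.2 kcal/mol in the median for that change, eight of ten between +1.9 kcal/mol and +3.2 kcal/mol: this step lies inside that span. For a next step of this class computed alike, add the class's median to its barrier at M06-2X/def2-TZVP and allow 1.0 kcal/mol either way for the barrier at ωB97M-V/def2-TZVP: eight of ten or more of the counted steps lay inside. With nothing added this step's barriers at M06-2X/def2-TZVP and at ωB97M-V/def2-TZVP lie 2.2 kcal/mol apart; adding the median gives 51.3 kcal/mol and leaves 0.0 kcal/mol: within the allowance. This step is itself among the 44 steps counted.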